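In `[CH:9]#[N+:7][NH-:5].CC/[CH:3]=[CH:8]/C>>CC[C@H:3]1[CH:9]=[N:7][NH:5][C@@H:8]1C` the bonds to be made are C9-C3 and N5-C8, while C3-C8 drops to a single bond. The step drawn here, read from left to right, is a 1,3-dipolar cycloaddition of a nitrile imine to an alkene. One reactant, `[CH:9]#[N+:7][NH-:5]`, is a chain of three heavy atoms: C9 carries one hydrogen and a triple bond to N7, N7 bears a formal positive charge, and N5, which carries one hydrogen, bears a formal negative charge. The other reactant, `CC/[CH:3]=[CH:8]/C`, is a trans alkene in which C3 carries an ethyl group and C8 a methyl group. C9-N7, drawn triple in the reactant, is drawn double in the product. The product, `CC[C@H:3]1[CH:9]=[N:7][NH:5][C@@H:8]1C`, is a neutral ring of five atoms, running C3, C9, N7, N5, C8, and both C3 and C8 are stereocentres as drawn. Barriers are heights above the separated molecules; the geometries are those optimised in the gas phase, and a solvent model enters by single-point energies on them; barriers are told in electronic energy, at B3LYP-D3(BJ)/def2-SVP. For this step the calculation gives a barrier of 6.4 kcal/mol in the gas phase and of 7.7 kcal/mol in a conductor-like polarizable continuum model of toluene, a shift of +1.3 kcal/mol with the change of medium. In the class as counted, 217 steps, this change of medium moves the barrier by +1.2 kcal/mol in the median; +0.8 kcal/mol to +1.7 kcal/mol covers eight of ten steps; this step, itself counted, lies within that span. When a further step of the class is taken up, its barrier in the gas phase plus 1.2 kcal/mol stands for the one in the conductor-like model of toluene; the margin on that is 0.5 kcal/mol, the span's greatest distance from the median; that margin is on the change of medium alone. Carried out on this step, the rule gives 6.4 kcal/mol plus 1.2 kcal/mol, that is 7.6 kcal/mol, beside 7.7 kcal/mol computed in the conductor-like model of toluene, so that 0.1 kcal/mol lies between the two, inside the margin; without the 1.2 kcal/mol of the rule the gap is 1.3 kcal/mol.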